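Problem: for the step `C[N:8]([OH:4])[N:3](N)[CH3:1]>>C[N:8]([O-:4])[N:3]=[NH2+].[CH4:1]`, how high is the barrier above the reactant, and how long are C1-H4, C1-N3 and O4-H4 at the transition state? The answer is wanted in the following convention. The RGD1 data set gives the saddle point and the energies: electronic energies at B3LYP-D3/TZVP in the gas phase, each side as the set optimised it, each molecule on its own. Ours, on the set's geometries, are the bond orders (Wiberg, IAO basis) and the IAO charges, at B3LYP-D3(BJ)/def2-SVP. The set assigned the saddle point to this reaction with a trained classifier, and it reports no path followed from it at a DFT level.

Solution. Read the drawn structures side by side. In the reactant `C[N:8]([OH:4])[N:3](N)[CH3:1]`, the hydroxyl hydrogen H4 sits on O4, O4 is bonded to N8, N8 to N3, and N3 carries the methyl carbon C1 and an amino group. On the product side stand methane `[CH4:1]` and the charge-separated fragment `C[N:8]([O-:4])[N:3]=[NH2+]`. So O4-H4 breaks, C1-N3 breaks and C1-H4 forms. The reacting atoms C1, N3, N8, O4 and H4 close a ring of five atoms at the transition state.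

What would one expect from the structures alone? The forecaster reasoned that a saturated methyl carbon has no lone pair to take up H4. It reasoned that C1 could bond to H4 only once its bond to N3 was largely broken. The forecaster mistakenly judged the charge-separated product, which is really a resonance-stabilised triazene N-oxide, to be poorly stabilised, and it expected a very high barrier for cleaving a sigma bond to a saturated carbon. On that view of the product, the forecaster thought that the emerging oxide should be a strong base that keeps H4 close. It therefore expected a moderately stretched oxygen-hydrogen bond and a carbon-hydrogen contact well above a normal bond length.

Now the energies. The calculation gives a 52.9 kcal/mol barrier above the reactant. On the height: the blind forecast of 80.0 kcal/mol for the barrier came out 27.1 kcal/mol too high. Across the whole step there is a reaction energy of -11.6 kcal/mol. The back reaction meets a reverse barrier above the separate products that comes to 64.5 kcal/mol.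

Next the geometry. The optimised saddle point has C1-H4 at 1.69 Å and C1-N3 at 2.39 Å and O4-H4 at 1.08 Å at the transition state. For the new bond to carbon, the forecast of 1.45 Å for C1-H4 came out 0.24 Å too short. The forecast of 1.20 Å for O4-H4 came out 0.12 Å too long, which counts as a hit.

How far has each bond changed there? In shares of bond order, C1-N3 has made 60% of its change in bond order, while C1-H4 has made 28% of its change in bond order and O4-H4 has made 27% of its change in bond order. Where the saddle point stands between the two sides: this is an early transition state.

The answer: a barrier of 52.9 kcal/mol above the reactant at B3LYP-D3/TZVP; C1-H4 at 1.69 Å and C1-N3 at 2.39 Å and O4-H4 at 1.08 Å at the transition state.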